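Given `COC(=O)[C:4]1=[C:7](C=O)[CH2:9][C:8](=[O:3])[CH2:5]1>>COC(=O)[C:4]([C:7](C=O)=[CH2:9])=[CH2:5].[C-:8]#[O+:3]`, a forecaster would look at once to the ring ketone, which should give up its carbonyl carbon and oxygen as one small molecule. The step drawn here, read from left to right, is a cheletropic loss of carbon monoxide from a cyclic ketone to a diene. The ring as drawn has five atoms: C4, C7, C9, C8 and C5. C8 carries O3 and sits between the two methylene carbons C5 and C9, while the ring double bond joins C4 to C7. The ester group stands on C4 and the formyl group on C7. C9-C8 and C5-C8 break, C9-C7 and C4-C5 each rise to a double bond, and C7-C4 drops to a single bond. The four remaining carbons end as an open chain with a methylene group at each terminus, and C8 leaves with O3 as carbon monoxide.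

The forecaster reasoned that two strong single bonds had to weaken before the growing conjugation of the diene and the strengthening carbon-oxygen bond could repay the cost. The forecaster expected the ester and formyl groups to extend that conjugation and to ease the transition state slightly. The forecaster judged the barrier from that balance of cost and repayment. The forecaster mistakenly assumed that the two breaking bonds were equivalent, though one lies on the ester side of the ring and the other on the formyl side, and so expected them to stretch to the same extent. Each was expected to lie beyond a normal single bond yet short of separation. The forecaster concluded that the transition state would be central, since the stretching would be considerable while the diene would be only partly formed.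

The calculation starts from C9-C8 measuring 1.53 Å at the reactant end of the path and C5-C8 measuring 1.53 Å. It locates a saddle point with a single imaginary frequency of 435i cm-1. How far have the two ring bonds stretched there? The optimised structure has C9-C8 measuring 2.12 Å at the transition state, and the forecast of 2.20 Å for C9-C8 is 0.08 Å longer than the calculated value and counts as a hit. The same structure also has C5-C8 measuring 2.19 Å. The forecast of 2.20 Å for C5-C8 is 0.01 Å longer than the calculated value and counts as a hit. C9-C8 at the transition state, 2.12 Å, is shorter than C5-C8, 2.19 Å.

For the bonds themselves, by bond order is meant the Wiberg bond order in the IAO basis, by charge the IAO charge, at B3LYP-D3(BJ)/def2-SVP. The two bonds to C8 have a bond order of 0.39 for C9-C8 at the transition state and a bond order of 0.35 for C5-C8. The carbon frame has a bond order of 1.40 for C9-C7, a bond order of 1.44 for C4-C5 and a bond order of 1.29 for C7-C4. The departing carbon and oxygen have a bond order of 2.31 for C8-O3. Expressed as progress, C9-C8 has covered 59% of the way to its product bond order, and C5-C8 has covered 63% of the way to its product bond order. The two breaking bonds have made 61% of their change in bond order on average. At the transition state, C5-C8 and C9-C8 are about equally far along, with a synchronicity of 0.97 at the transition state. The blind forecast that the transition state would be central does not hold: this is a late transition state. Along the path the bonds change in one stage. Of the stretching of the two breaking bonds in the imaginary mode, C9-C8 makes up 53%.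

How do the charges on the reacting carbons compare between the two points? The carbonyl carbon starts with a charge of 0.39 e on C8 at the reactant end of the path and reaches a charge of 0.22 e on C8 at the transition state. At one methylene end the values are a charge of -0.31 e on C9 at the reactant end of the path and a charge of -0.23 e on C9 at the transition state. At the other stand a charge of -0.30 e on C5 at the reactant end of the path and a charge of -0.25 e on C5 at the transition state.

What does the step cost in energy? The level is ωB97M-V/def2-TZVP//B3LYP-D3(BJ)/def2-SVP in the gas phase and the energies are given in electronic energy, unless something else is named; a barrier is counted from the minimum at the reactant end of the path. The calculation gives a 25.9 kcal/mol reaction energy in electronic energy between the minima at the two ends of the path at ωB97M-V/def2-TZVP//B3LYP-D3(BJ)/def2-SVP in the gas phase. On the way the ring has to pass a barrier in electronic energy above the minimum at the reactant end of the path at ωB97M-V/def2-TZVP//B3LYP-D3(BJ)/def2-SVP in the gas phase that comes to 55.3 kcal/mol. The blind forecast of 50.0 kcal/mol for the barrier in electronic energy above the minimum at the reactant end of the path at ωB97M-V/def2-TZVP//B3LYP-D3(BJ)/def2-SVP in the gas phase lies 5.3 kcal/mol under the calculated value.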